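`O=[S:7]1(=O)[CH2:2][CH:10]=[CH:9][CH:6]=[C:1](C2CCCC2)[CH2:5]1`

C2-S7 and C5-S7 are the bonds to break in `O=[S:7]1(=O)[CH2:2][CH:10]=[CH:9][CH:6]=[C:1](C2CCCC2)[CH2:5]1>>O=[S:7]=O.C1CCC([C:1](/[CH:6]=[CH:9]\[CH:10]=[CH2:2])=[CH2:5])C1`. As drawn, from left to right, this step is a cheletropic loss of sulfur dioxide from a 2,7-dihydrothiepine 1,1-dioxide to a hexa-1,3,5-triene whose middle double bond is cis along the chain. What surrounds those two bonds in the reactant? You have a seven-membered ring made of S7, C2, C10, C9, C6, C1 and C5, with sulfur as its one atom that is not carbon. S7 carries two oxygens, each drawn with a double bond, and its two ring bonds run to C2 and C5, which are both methylene carbons. The ring holds two carbon-carbon double bonds, C10-C9 and C6-C1, joined by the single bond C9-C6. C1 bears the cyclopentyl group, while C6, C9 and C10 each bear one hydrogen. Which bonds change along the carbons? C2-C10, C9-C6 and C1-C5 each rise to a double bond. C10-C9 and C6-C1 each drop to a single bond. What is new in the products? S7 and its two oxygens stand apart as sulfur dioxide, and the ring is open: a chain of six carbons runs from C5 to C2, with a methylene end at each terminus.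

Both barriers count from the reactant at its lowest located minimum, at B3LYP-D3(BJ)/def2-SVP, with geometries and harmonic frequencies of that level, as an ideal gas at 298.15 K and 1 atm; in this class one molecule passes through the saddle point. Zero-point energy, thermal enthalpy and entropy all change on the way up; the first two changes, and minus the temperature times the third, make the electronic barrier a free energy of activation. In electronic energy the barrier is 20.6 kcal/mol, in free energy 17.3 kcal/mol: this step's correction comes to -3.3 kcal/mol. Taken alone the entropy term amounts to -1.2 kcal/mol; with one molecule, translation is kept and rotation nearly so, and what changes is vibration. 109 steps counted for the class: a median correction of -4.0 kcal/mol, four in five between -4.7 kcal/mol and -3.1 kcal/mol; this step's correction lies inside that range. On a further step of the class take 4.0 kcal/mol off the electronic barrier and keep a margin of 0.9 kcal/mol: that held in at least four of five counted steps. The rule's answer for this step is 16.6 kcal/mol, the calculated barrier 17.3 kcal/mol; they part by 0.7 kcal/mol: inside the margin. On the same geometries the more reliable ωB97M-V/def2-TZVP gives this step an electronic barrier of 37.7 kcal/mol.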